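I start from the drawing: `C/[N+:6]([O-:3])=[CH:8]/C#N.FC(F)(F)[N:2]=[CH2:9]>>C[N:6]1[O:3][N:2](C(F)(F)F)[CH2:9][C@H:8]1C#N`. N6 carries a methyl group and O3, and C8 carries a cyano group and one hydrogen. On the other partner, N2 carries a trifluoromethyl group, and C9 is a methylene end. C8-C9 and O3-N2 are the two new bonds. C8-N6 drops to a single bond. C9-N2 drops to a single bond. The product ring holds five atoms: N6, O3, N2, C9 and C8.

As drawn, from left to right, this step is a 1,3-dipolar cycloaddition of a nitrone to an imine. This way round is one of two ways in which these two partners could add; calculation alone does not settle which way such partners take in an experiment.

Now the height of the saddle point. How high is it? And which number do I mean when I say the barrier? Which kind of energy do I quote, and from which zero do I count? I fix a convention: unless something else is named, barriers are counted from the separated molecules and given in electronic energy, in the gas phase, at ωB97M-V/def2-TZVP//B3LYP-D3(BJ)/def2-SVP. The calculation gives a barrier that comes to 21.0 kcal/mol above the separated molecules, in electronic energy at ωB97M-V/def2-TZVP//B3LYP-D3(BJ)/def2-SVP in the gas phase.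

I take the kinds of energy one at a time. Zero-point energy comes next, and I write down a barrier that comes to 22.3 kcal/mol above the separated molecules, in electronic energy with zero-point energy at ωB97M-V/def2-TZVP//B3LYP-D3(BJ)/def2-SVP in the gas phase. Then enthalpy, which brings a barrier that comes to 21.7 kcal/mol above the separated molecules, in enthalpy at ωB97M-V/def2-TZVP//B3LYP-D3(BJ)/def2-SVP in the gas phase.

The free energy of activation is the gap in free energy between the saddle point and its starting point. I take the harmonic treatment here and note a barrier that comes to 35.6 kcal/mol above the separated molecules, in free energy (harmonic, 1 atm) at ωB97M-V/def2-TZVP//B3LYP-D3(BJ)/def2-SVP in the gas phase. Now the low modes, treated after Grimme, which give a barrier that comes to 36.0 kcal/mol above the separated molecules, in free energy (low modes after Grimme, 1 atm) at ωB97M-V/def2-TZVP//B3LYP-D3(BJ)/def2-SVP in the gas phase. The standard state is the last item on my list, and I record a barrier that comes to 34.1 kcal/mol above the separated molecules, in free energy (low modes after Grimme, 1 M) at ωB97M-V/def2-TZVP//B3LYP-D3(BJ)/def2-SVP in the gas phase.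

Next question: where does the count begin? The two partners can also start as a complex, so I take that as my zero. From there I find a barrier that comes to 29.4 kcal/mol above the complex of the two partners, in electronic energy at ωB97M-V/def2-TZVP//B3LYP-D3(BJ)/def2-SVP in the gas phase. The same zero, with the low modes after Grimme, yields a barrier that comes to 31.0 kcal/mol above the complex of the two partners, in free energy (low modes after Grimme, 1 atm) at ωB97M-V/def2-TZVP//B3LYP-D3(BJ)/def2-SVP in the gas phase.

How far apart do the two zeros lie? I check that at the geometry level. Counted from the complex of the two partners the barrier in electronic energy at B3LYP-D3(BJ)/def2-SVP in the gas phase is 11.1 kcal/mol higher than counted from the separated molecules. Keep basis-set superposition in mind: with a double-zeta basis, partners that sit close use each other's basis functions, so the complex and the saddle point both come out a few kcal/mol too low relative to the separated molecules.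

Where does the step lead? I look at the two ends of the path.

The step has a reaction energy of 10.8 kcal/mol between the minima at the two ends of the path, in electronic energy at ωB97M-V/def2-TZVP//B3LYP-D3(BJ)/def2-SVP in the gas phase. The same path has a reaction energy of 18.5 kcal/mol between the minima at the two ends of the path, in electronic energy at B3LYP-D3(BJ)/def2-SVP in the gas phase.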